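`CC(C)/[CH:1]=[S+:4]/[O-:6].C[C:2](C)=[CH:7]C(F)F`

An isopropyl group and one hydrogen sit on C1 of the sulfine `CC(C)/[CH:1]=[S+:4]/[O-:6]`; C1 is double-bonded to S4, which carries a formal positive charge, and S4 is joined to O6, which carries a formal negative charge. The alkene `C[C:2](C)=[CH:7]C(F)F` has two methyl groups on C2, which holds no hydrogen, and one hydrogen and a difluoromethyl group on C7. The carbon of that difluoromethyl group bears two fluorines and a hydrogen, and it stands next to the reacting atom C7. The reaction as drawn is `CC(C)/[CH:1]=[S+:4]/[O-:6].C[C:2](C)=[CH:7]C(F)F>>CC(C)[C@H:1]1[S:4][O:6][C@H:7](C(F)F)[C:2]1(C)C`. As drawn, from left to right, this step is a 1,3-dipolar cycloaddition of a sulfine (a thiocarbonyl oxide) to an alkene.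

The sulfine reacts through its two ends, C1 and O6, and the alkene through C2 and C7. Two bonds form. C1-C2 is a new carbon-carbon bond, and it joins the carbon with the isopropyl group to the carbon with the two methyl groups. O6-C7 is a new carbon-oxygen bond, and it joins the oxygen to the carbon with the difluoromethyl group. C1-S4 drops to a single bond, and C2-C7 drops to a single bond. At the saddle point the reacting atoms form a ring of five atoms, and the transition state is exo.

The product has a new five-membered ring made of C1, S4, O6, C7 and C2, and the formal charges on sulfur and oxygen are gone. C2 now bears four carbons, and C1 and C7 are each drawn with a defined configuration, each keeping its one hydrogen.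

Electronic energies in the gas phase, barriers from the separated molecules; both levels on geometries from B3LYP-D3(BJ)/def2-SVP. +0.3 kcal/mol: by so much this step's barrier moves from M06-2X/def2-TZVP, 21.0 kcal/mol, to ωB97M-V/def2-TZVP, 21.3 kcal/mol. Eight of ten of the 423 steps of its class computed alike show a move between -0.3 kcal/mol and +0.8 kcal/mol, with a median of +0.3 kcal/mol: this step lies inside that span. The class's median move, +0.3 kcal/mol, is small: what counts on a next step of this class computed alike is the allowance: the barrier at M06-2X/def2-TZVP with the median added came within 0.6 kcal/mol of the barrier at ωB97M-V/def2-TZVP in eight of ten or more of these steps. For this step the sum is 21.3 kcal/mol and the barrier at ωB97M-V/def2-TZVP 21.3 kcal/mol: 0.0 kcal/mol apart, within the allowance.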